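What sits at the reacting atoms in `CC[CH:8]=[C:7]=O.CC(C)[C:6](C)=[C:4]=O>>CC[C@H:8]1[C:7](=O)[C@:6](C)(C(C)C)[C:4]1=O`? In `CC[CH:8]=[C:7]=O`, C8 carries an ethyl group and one hydrogen, and C7 is the central ketene carbon, double-bonded to C8 and to its oxygen. In `C[C:6](=[C:4]=O)C(C)C`, C6 carries a methyl group and an isopropyl group, and C4 is the central ketene carbon, double-bonded to C6 and to its oxygen.

The step drawn here, read from left to right, is a [2+2] cycloaddition of two ketenes to a cyclobutane-1,3-dione.

Which bonds change between these atoms? C8-C4 forms, and C7-C6 forms in the same step: the substituted end of each ketene bonds to the central carbon of its partner. C8-C7 drops to a single bond, and C6-C4 drops to a single bond.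

What does the product look like? Its four-membered ring runs C8, C7, C6, C4, so the carbonyl carbons C7 and C4 alternate with C8 and C6. C8 and C6 are both drawn as stereocentres.

A solvent model enters by single points alone, on the geometries optimised in the gas phase; a barrier is counted from the separated molecules; one level serves throughout, B3LYP-D3(BJ)/def2-SVP, and the energies are electronic.

This step's barrier stands at 16.9 kcal/mol in the gas phase and at 13.6 kcal/mol in a conductor-like polarizable continuum model of toluene: the change of medium shifts the barrier by -3.3 kcal/mol.

Among the steps counted for the class, 51 in all, the shift of the barrier has -2.5 kcal/mol as its median and -3.5 kcal/mol to -1.7 kcal/mol as the span of eight in ten; this step is one of the counted; it lies within that span.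

Where a further step of this class comes in, take 2.5 kcal/mol off the value in the gas phase, and the result estimates that step's barrier in the conductor-like model of toluene; the margin that goes with the estimate is 1.0 kcal/mol (so far does the span reach from its median); the margin tells how well the one medium's barrier can stand in for the other's, nothing on the continuum model's accuracy.

With this step's own numbers the rule reads 16.9 kcal/mol less 2.5 kcal/mol, or 14.4 kcal/mol; computed in the conductor-like model of toluene, the barrier is 13.6 kcal/mol; the two lie 0.8 kcal/mol apart, inside the margin; the barrier in the gas phase, left as it is, lies 3.3 kcal/mol from the value computed in the conductor-like model of toluene.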